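The groups around the reacting atoms can be read off the reaction as drawn, `c1(c(N)cccc1)O[C@@H]1[C@@H]2[C@H](O[C@@H]1[C@H]([CH2:1])n1c3ncnc(c3nc1)N)OC(C)(C)O2.[CH:3](C(OC)=O)=[CH2:9]>>CC1(C)O[C@@H]2[C@@H]([C@H]([C@@H]([C@H]([CH2:1][CH2:9][CH:3]C(OC)=O)n3cnc4c3ncnc4N)O2)Oc2c(N)cccc2)O1`. C1 is a methylene end that carries the unpaired electron. Its neighbouring carbon bears the adenine ring through nitrogen and is also attached to the sugar ring. In the methyl acrylate, C9 is the unsubstituted end of the double bond, and C3 carries the ester group. The new bond C1-C9 forms, C9-C3 falls to a single bond, and the unpaired electron stands on C3 in the product.

As drawn, the step is an attack of a carbon radical on an alkene bearing an acceptor group.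

From these structures the forecaster reasoned that the primary radical at C1 would react readily and that the ester group would favour an early transition state. It expected the forming C1-C9 bond to be long there. The forecaster judged that branching next to C1 and the nitrogen substituent would have no large effect. The forecaster assumed that the large substrate would hold the methyl acrylate through contacts with its adenine or aryl rings. It reasoned that loosening some of these contacts would add to the barrier. Tightening of the forming bond should add a small penalty as well.

The computed structure shows C1-C9 measuring 2.32 Å in the transition structure and a C9-C3 distance of 1.35 Å at the saddle point. The forecast of 2.30 Å for C1-C9 came out 0.02 Å too short. The unreacted alkene shows C9-C3 measuring 1.32 Å at the reactant end. The finished bonds show C1-C9 measuring 1.54 Å in the path's last minimum and a C9-C3 distance of 1.48 Å at the end of the path.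

The energies come next. The measure is gas-phase free energy (low modes after Grimme, at 298 K and 1 atm), from the partners' complex. The origin of both geometries and energies is OrbMol v2, which is a neural network potential. The addition carries a 7.3 kcal/mol barrier. The blind forecast of 9.0 kcal/mol for the barrier proved 1.7 kcal/mol too high. For the step as a whole, the calculation gives a reaction energy that comes to -25.2 kcal/mol from the first minimum to the last. The start is one located arrangement of the partners, in one conformer, which need not be the lowest. The potential approximates ωB97M-V/def2-TZVPD.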